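How far along its path does the saddle point of this step lie, and does that go with the other steps of its kind?

Start at the reactant end of the path, before any bond has started to change, with the two molecules side by side and the whole step written out: `CC[C:8]#[N+:9][N-:1]C.FC(F)(F)[C:6]#[CH:4]>>CC[c:8]1[n:9][n:1](C)[c:6](C(F)(F)F)[cH:4]1`.

The step drawn here, read from left to right, is a 1,3-dipolar cycloaddition of a nitrile imine to an alkyne.

Take the nitrile imine atom by atom. Three of its atoms react: C8, N9 and N1. C8 carries an ethyl group and is joined to N9 by a bond drawn triple. N9 bears the formal positive charge and carries no group of its own. N1 bears the formal negative charge, carries a methyl group, and is joined to N9 by a bond drawn single.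

Now the alkyne. Two of its atoms react, C6 and C4, and they are joined by a triple bond. C6 carries a trifluoromethyl group, three fluorine atoms on one carbon, and C4 carries a hydrogen atom. That makes five reacting atoms, and neither molecule holds a ring at this end of the path.

Read the product next. It is a pyrazole, one five-membered ring whose atoms run C8, N9, N1, C6, C4 and back to C8. Setting the two sides against each other shows what is new. Two bonds form: C8-C4, between the carbon with the ethyl group and the carbon with the hydrogen, and N1-C6, between the nitrogen with the methyl group and the carbon with the trifluoromethyl group. No bond breaks, and every pair of atoms joined on the left is still joined on the right. C8-N9 and C4-C6, drawn triple on the left, stand as ring bonds on the right, and N9-N1 is a ring bond there as well.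

Each group stays on its atom: ethyl on C8, methyl on N1, trifluoromethyl on C6, hydrogen on C4. The way the two molecules are joined puts the methyl group and the trifluoromethyl group on neighbouring ring atoms, N1 and C6. The ethyl group on C8 stands next to the hydrogen on C4, and N9, with no group, lies between C8 and N1.

At the saddle point, C8, N9, N1, C6 and C4 form a ring of five atoms, with C8-C4 and N1-C6 as its two forming bonds.

How far a bond has come means the share that it has made of its change in Wiberg bond order between the path's two ends; energies are electronic, at B3LYP-D3(BJ)/def2-SVP, in the gas phase, counted from the complex of the two partners.

The barrier comes to 4.4 kcal/mol, the reaction energy to -112.5 kcal/mol.

The saddle point in numbers: C8-C4 2.40 Å (bond order 0.20) and N1-C6 2.45 Å (bond order 0.16).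

There the two forming bonds have come 13% of their way on the mean; in its class, 149 steps computed alike, the median is 15% and eight of ten lie between 13% and 17%: this step lies at the lower edge of that span, within a point of its end.

Halved at the median of their reaction energies, -107.9 kcal/mol, these steps show a median of 14% at the saddle points of the more downhill half and of 16% in the other half: 2 points apart, the more downhill half the less far along, but step by step the tie is weak (a correlation of +0.44 between reaction energy and progress; under +0.50): in this class the two halves do not part clearly; this step is of the more downhill half.

Its class beside two others computed alike, in the order of their median reaction energies; each gives that median and the median of how far the bonds have come at the saddle points: this step's class, 149 steps: -107.9 kcal/mol, 15%; a [2+2] cycloaddition of a ketene with an alkene to a cyclobutanone, 53 steps: -28.4 kcal/mol, 41%; a cheletropic loss of carbon monoxide from a cyclic ketone to a diene, 333 steps: +28.4 kcal/mol, 58%.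

Eight of ten or more of the steps of this step's class keep within 2 points of its median; allow for as much on a next step of the class.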